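Question: for the hydrogen shift `CC(C)[C@@H:7]1[CH:4]=[CH:1][CH:6]=[CH:3]1>>CC(C)[C:7]1=[CH:4][CH:1]=[CH:6][CH2:3]1`, what does "the barrier" mean, and which numbers answer to that name?

Read the structures as drawn. In `CC(C)[CH:7]1[CH:4]=[CH:1][CH:6]=[CH:3]1` the ring carbon C7 is the only saturated ring atom; it carries the isopropyl group and H7, and its ring neighbours are C4 and C3. The H7-C7 bond breaks and the H7-C3 bond forms. In the product `CC(C)[C:7]1=[CH:4][CH:1]=[CH:6][CH2:3]1` the isopropyl group stands on a ring carbon of a double bond, and C3 is the saturated ring atom.

The forecaster pictured H7 passing between two carbons that are already bonded to each other. It reasoned that the partial loss of one bond to hydrogen would be compensated by the partial making of the other. The isopropyl group was expected to change little, since it would take no part in the migration. For the reaction energy the forecaster reasoned that moving the alkyl group from the saturated carbon onto the diene should be mildly favourable.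

Now the convention: barriers are counted from the reactant at its lowest located minimum; unless something else is named they are given in electronic energy, in the gas phase, at ωB97M-V/def2-TZVP//B3LYP-D3(BJ)/def2-SVP. For this saddle point the calculation gives a barrier of 24.6 kcal/mol in electronic energy above the reactant at its lowest located minimum at ωB97M-V/def2-TZVP//B3LYP-D3(BJ)/def2-SVP in the gas phase. On the height of the climb, the blind forecast of 26.0 kcal/mol for the barrier in electronic energy above the reactant at its lowest located minimum at ωB97M-V/def2-TZVP//B3LYP-D3(BJ)/def2-SVP in the gas phase came out 1.4 kcal/mol too high, which counts as a hit. The two sides of the equation are separated by a reaction energy in electronic energy between the separate, relaxed molecules of the two sides at ωB97M-V/def2-TZVP//B3LYP-D3(BJ)/def2-SVP in the gas phase that comes to -2.6 kcal/mol. The blind forecast of -2.5 kcal/mol for the reaction energy in electronic energy between the separate, relaxed molecules of the two sides at ωB97M-V/def2-TZVP//B3LYP-D3(BJ)/def2-SVP in the gas phase came out 0.1 kcal/mol too high, which counts as a hit.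

Next the kind of energy is changed, one term at a time. With the vibrations at rest included, going from electronic energy to electronic energy with zero-point energy at B3LYP-D3(BJ)/def2-SVP in the gas phase lowers the barrier, counted from the reactant at its lowest located minimum, by 2.3 kcal/mol. The enthalpy of activation is the enthalpy of the saddle point minus that of the reactant, with zero-point and thermal terms added to the electronic energy on both sides. The result is a barrier of 22.2 kcal/mol in enthalpy above the reactant at its lowest located minimum at ωB97M-V/def2-TZVP//B3LYP-D3(BJ)/def2-SVP in the gas phase. The following kind yields a barrier of 22.3 kcal/mol in free energy (harmonic, 1 atm) above the reactant at its lowest located minimum at ωB97M-V/def2-TZVP//B3LYP-D3(BJ)/def2-SVP in the gas phase. Treating the low modes differently leaves a barrier of 22.4 kcal/mol in free energy (low modes after Grimme, 1 atm) above the reactant at its lowest located minimum at ωB97M-V/def2-TZVP//B3LYP-D3(BJ)/def2-SVP in the gas phase. Changing the standard state as well leads to a barrier of 22.4 kcal/mol in free energy (low modes after Grimme, 1 M) above the reactant at its lowest located minimum at ωB97M-V/def2-TZVP//B3LYP-D3(BJ)/def2-SVP in the gas phase.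

Finally the starting point of the count. Taken from the end of the path itself, the same saddle point has a barrier of 24.6 kcal/mol in electronic energy above the minimum at the reactant end of the path at ωB97M-V/def2-TZVP//B3LYP-D3(BJ)/def2-SVP in the gas phase.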